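`C[n:5]1[n:4][n:7][c:6](-c2ccc([N+](=O)[O-])cc2)[n:9]1>>C[N-:5][N+:9]#[C:6]c1ccc([N+](=O)[O-])cc1.[N:4]#[N:7]`

`C[n:5]1[n:4][n:7][c:6](-c2ccc(Cl)cc2)[n:9]1>>C[N-:5][N+:9]#[C:6]c1ccc(Cl)cc1.[N:4]#[N:7]`

One class holds both reactions shown: taken from left to right as drawn, either one is a loss of dinitrogen from a 2-substituted tetrazole to a nitrile imine.

One swap separates the two structures: the substituent on the phenyl ring is a nitro group in the 4-nitrophenyl member and a chlorine atom in the 4-chlorophenyl member. Left-hand side, in each member: one molecule, a five-membered ring of N5, N4, N7, C6 and N9, with a methyl group on N5 and the substituted phenyl ring on C6. Right-hand side: two molecules. One is dinitrogen, made of N4 and N7. The other is an open chain running from the methyl group through N5, N9 and C6 to the phenyl ring, with a negative formal charge on N5 and a positive one on N9. Two bonds break, the same two in both members: C6-N7 and N5-N4. The right-hand side has two triple bonds as drawn that the ring lacks, C6-N9 and N4-N7. Now the swapped group: on both sides it sits on the phenyl carbon opposite the carbon bonded to C6. That bonded phenyl carbon is the atom next to C6, and the whole phenyl ring lies between the swapped group and C6.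

The structures of reactants and products were optimised once, in the gas phase, and both media use them; both reaction energies are defined alike: the difference between the separate, relaxed molecules of the two sides, with the left-hand side subtracted; reaction energies are ranked with their signs, the more negative being the lower, and not ranked at 1.0 kcal/mol or less apart; only the medium changes; the reaction energies stay electronic and at B3LYP-D3(BJ)/def2-SVP.

For the reaction energy in the gas phase the calculation returns 27.9 kcal/mol for the 4-nitrophenyl member and 28.4 kcal/mol for the 4-chlorophenyl member, 0.5 kcal/mol from each other: no lower member is named.

In a conductor-like polarizable continuum model of acetonitrile the 4-nitrophenyl member shows a reaction energy of 29.4 kcal/mol, the 4-chlorophenyl member one of 30.5 kcal/mol; the 4-nitrophenyl member's reaction energy is the lower of the two, by 1.1 kcal/mol.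

The 4-chlorophenyl member's reaction energy less the 4-nitrophenyl member's equals the energy of an exchange on paper, in which the 4-chlorophenyl member's reaction runs forwards and the 4-nitrophenyl member's backwards.

On going from the gas phase to the conductor-like model of acetonitrile the reaction energy of the 4-nitrophenyl member shifts by +1.5 kcal/mol, the one of the 4-chlorophenyl member by +2.1 kcal/mol; the difference between the two changes by 0.6 kcal/mol, from +0.5 kcal/mol to +1.1 kcal/mol.

From 46 reactions of this class 46 pairs were formed and counted: a reaction energy shifts by 2.2 kcal/mol in the median, a difference by 0.6 kcal/mol (sizes only); eight in ten differences change by 1.6 kcal/mol at most; ranking is possible in the gas phase for 29 pairs: in the conductor-like model of acetonitrile the ranking comes out the same in 23, opposite in none, too close to call in 6; the pairs counted for the class include this pair.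

For a pair of the class that was not counted, carry the difference in the gas phase over unchanged; eight times out of ten the difference in the conductor-like model of acetonitrile lies within 1.6 kcal/mol of that; the ranking is kept in 23 of 29 ranked pairs; single reaction energies are shifted at least twice as much, 2.2 kcal/mol against 0.6 kcal/mol in the median; agreement between the two settings is counted; the accuracy of the continuum model is a separate matter.

The rule, applied to this pair, misses by 0.6 kcal/mol, within the 1.6 kcal/mol allowed; in the gas phase no lower member can be named, while in the conductor-like model of acetonitrile the 4-nitrophenyl member lies lower.

How often such an estimate holds was counted on some computed cases of the class; for further cases it may hold less often.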